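The same two molecules stand at the start of both paths: the aryl azide `Clc1ccccc1[N:5]=[N+:8]=[N-:6]` and the furan-bearing alkyne `c1coc([C:1]#[CH:4])c1`. What differs is the way their ends meet. As drawn, the azide is a chain of three nitrogens: N5 carries the chlorophenyl ring, N8 stands in the middle with a formal positive charge, and N6 is the terminal nitrogen with a formal negative charge. In the alkyne, C1 carries the furan ring and C4 carries a hydrogen. Each end of the azide chain has to bond to one carbon of the triple bond, and there are two ways of pairing them.

The substituted carbon at substituted nitrogen path, `Clc1ccccc1[N:5]=[N+:8]=[N-:6].c1coc([C:1]#[CH:4])c1>>Clc1ccccc1-[n:5]1[n:8][n:6][cH:4][c:1]1-c1ccco1`, joins the two substituted atoms: N5-C1 forms, and N6-C4 forms. The substituted carbon at terminal nitrogen path, `Clc1ccccc1[N:5]=[N+:8]=[N-:6].c1coc([C:1]#[CH:4])c1>>Clc1ccccc1-[n:5]1[n:8][n:6][c:1](-c2ccco2)[cH:4]1`, crosses the pairing: N5-C4 forms, and N6-C1 forms. Neither path breaks a bond as drawn, and the carbon pair and the nitrogen chain stay connected in both. The products `Clc1ccccc1-[n:5]1[n:8][n:6][cH:4][c:1]1-c1ccco1` and `Clc1ccccc1-[n:5]1[cH:4][c:1](-c2ccco2)[n:6][n:8]1` are isomers, each with a new five-membered ring of three nitrogens and two carbons. In the product of the former path, the furan ring stands on the ring carbon bonded to N5; in that of the latter, it stands on the ring carbon bonded to N6.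

Throughout, bond orders are Wiberg bond orders in the IAO basis, at B3LYP-D3(BJ)/def2-SVP. Three questions are open for each path. How long are the two new bonds at the transition state? How far have they come in bond order there? How high is the barrier, and can the calculation separate the two paths?

Begin with the pairing of C1 with N5 and C4 with N6. In the optimised structure of this path, N6-C4 at the transition state of the substituted carbon at substituted nitrogen path, 2.04 Å, is shorter than N5-C1, 2.30 Å. The change in bond order is a second measure: the two forming bonds have made 22% of their change in bond order on average at the transition state of the substituted carbon at substituted nitrogen path.

Now the crossed pairing, with C4 at N5 and C1 at N6. Its saddle point has its own pair of distances: N5-C4 at the transition state of the substituted carbon at terminal nitrogen path, 2.16 Å, is shorter than N6-C1, 2.21 Å. Here too, bond order is the second measure: the two forming bonds have made 22% of their change in bond order on average at the transition state of the substituted carbon at terminal nitrogen path.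

Energy comes next, and one convention serves both paths: unless something else is named, an energy here is an electronic energy at ωB97M-V/def2-TZVP on geometries from B3LYP-D3(BJ)/def2-SVP in the gas phase and a barrier is counted from the separated molecules. In the calculation, the barrier in electronic energy above the separated molecules at ωB97M-V/def2-TZVP//B3LYP-D3(BJ)/def2-SVP in the gas phase on the substituted carbon at substituted nitrogen path, 16.8 kcal/mol, and that on the substituted carbon at terminal nitrogen path, 16.8 kcal/mol, are about the same. Stated as a gap, the barrier in electronic energy above the separated molecules at ωB97M-V/def2-TZVP//B3LYP-D3(BJ)/def2-SVP in the gas phase of the substituted carbon at terminal nitrogen path and that of the substituted carbon at substituted nitrogen path lie 0.0 kcal/mol apart, which counts as about the same. On the choice between the two pairings, the substituted carbon at substituted nitrogen path and the substituted carbon at terminal nitrogen path lie too close to name a winner.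

The two transition states can still be set side by side, one question at a time. How even is the pair of new bonds on each path? The synchronicity at the transition state of the substituted carbon at terminal nitrogen path, 0.98, is larger than that at the transition state of the substituted carbon at substituted nitrogen path, 0.79. Within the crossed pairing, the two new bonds can be compared directly: at the transition state of the substituted carbon at terminal nitrogen path, N5-C4 and N6-C1 are about equally far along. Where on the path does each saddle point stand? The transition state is early in both paths. And how do the two products compare with the separated molecules? The reaction energy in electronic energy between the separate, relaxed molecules of the two sides at ωB97M-V/def2-TZVP//B3LYP-D3(BJ)/def2-SVP in the gas phase on the substituted carbon at substituted nitrogen path, -74.4 kcal/mol, and that on the substituted carbon at terminal nitrogen path, -75.1 kcal/mol, are about the same. What do the barriers come to at the level of the geometries themselves? The barrier in electronic energy above the separated molecules at B3LYP-D3(BJ)/def2-SVP in the gas phase on the substituted carbon at substituted nitrogen path, 11.2 kcal/mol, and that on the substituted carbon at terminal nitrogen path, 12.0 kcal/mol, are about the same.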